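`C[C:6](C)=[C:3]=O.CC(C)[CH:1]=[O:2]`

As drawn, two methyl groups sit on C6 of dimethylketene, `C[C:6](C)=[C:3]=O`, and C3, its neighbour, carries nothing but the oxygen to which it is doubly bonded. C6 and C3 are also joined by a double bond, so the molecule is a chain of two cumulated double bonds running from C6 through C3 to that terminal oxygen. The terminal oxygen bears no label, and its bond to C3 stands among none of the bonds that change.

The partner is isobutyraldehyde, `CC(C)[CH:1]=[O:2]`. Its carbonyl carbon, C1, bears one hydrogen and an isopropyl group, and its carbonyl oxygen, O2, bears no further group. The isopropyl group is attached to C1 through its central carbon, so its two methyl groups stand one atom away from the reacting carbon.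

The two molecules combine with no atom lost. A new carbon-carbon bond, C6-C1, forms between the end carbon of one molecule and the carbonyl carbon of the other, and a new carbon-oxygen bond, C3-O2, forms between the central carbon of the cumulated chain and the aldehyde oxygen. In the same step C6-C3 drops to a single bond and C1-O2 drops to a single bond.

The product is `CC(C)[C@@H:1]1[C:6](C)(C)[C:3](=O)[O:2]1`. It holds a four-membered ring. The ring atoms, in order, are C1, C6, C3 and O2. C6 carries the two methyl groups it had in the reactant and stands between C1 and C3. The carbonyl group at C3 keeps its oxygen outside the ring, and with the ring oxygen O2 it makes up an ester group inside the ring. C1 keeps its hydrogen and its isopropyl group and is the one stereocentre of the product as drawn. The two methyl groups on C6 and the isopropyl group on C1 stand on neighbouring ring atoms.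

For this reaction's class there is a card, counted over 32 reactions that we computed ourselves; as drawn, each is a [2+2] cycloaddition of a ketene with a carbonyl compound to a beta-lactone, and each has a path that joins its two ends; all of them pair a disubstituted ketene with an aliphatic aldehyde, and vary in the second group, beside methyl, on the ketene's end carbon and in the group on the aldehyde's carbonyl carbon. At ωB97M-V/def2-TZVP//B3LYP-D3(BJ)/def2-SVP in the gas phase, all energies are electronic; a barrier counts from the separated molecules. On the card the middle eight tenths of the barriers run from 16.3 kcal/mol to 26.7 kcal/mol, around a median of 22.8 kcal/mol. How far such an estimate carries, the members show: left out in turn and given the median of the others, they are missed by 3.5 kcal/mol on the mean; for 25% of them the estimate lies within two kcal/mol. Made without this reaction, the estimate is 22.8 kcal/mol. The calculation gives a barrier of 24.9 kcal/mol. Against the card's middle eight tenths this barrier lies inside the span. The estimate is 2.1 kcal/mol too low; this miss is smaller than the card's mean error, 3.5 kcal/mol. At the saddle point, for C6-C1 eight of ten of the card's reactions have 2.13 Å to 2.56 Å, the card estimates 2.35 Å, and the calculation gives 2.37 Å; for C3-O2 eight of ten of the card's reactions have 1.66 Å to 2.14 Å, the card estimates 1.85 Å, and the calculation gives 1.82 Å. The saddle point is early, judged by how far the bond changes have come.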